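At the reactant end there are two separate molecules, `COC(=O)[N-:6][N+:4](C)=[CH2:9]` and `C[CH:5]=[CH2:3]`, and every bond is still as drawn. In the molecule with the two nitrogen atoms, C9 is a methylene carbon doubly bonded to N4. N4 carries a methyl group and a formal positive charge. N6 carries the formal negative charge and the methyl ester carbonyl. In propene, C3 is the methylene end and C5 is the carbon that bears the methyl group.

What has to happen to reach `COC(=O)[N:6]1[N:4](C)[CH2:9][C@@H:5](C)[CH2:3]1`? C9-C5 forms and N6-C3 forms. C9-N4 drops to a single bond, and C5-C3 drops to a single bond. The product is a five-membered ring in which the two nitrogen atoms stay neighbours. The methyl-bearing carbon becomes a stereocentre, and the shape of the transition state is endo.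

Three things are open. How high does the energy go? Where on the way does the top lie? How long are the two forming bonds at the top, and how long near the product end?

Two conventions come ahead of any value. For the energies, what follows is electronic energy at B3LYP-D3(BJ)/def2-SVP in the gas phase wherever nothing else is named, with each barrier counted from the complex of the two partners. For the bonds, bond orders are Wiberg bond orders in the IAO basis.

Does the route pass through a resting place between the two bond formations? According to the calculation, the path has a single stage.

Where does the top lie? Counted along the route, the transition state lies at 46% of the stretch of the path in which the bonds change. On the same matter, judged by how far the bond changes have come, the transition state is early.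

What do the two gaps between the molecules look like there? The things to look at are the distance from C9 to C5, the distance from N6 to C3, and the bond order across each. In the computed path, at 46% of the stretch of the path in which the bonds change the electronic energy at B3LYP-D3(BJ)/def2-SVP in the gas phase is 9.9 kcal/mol above the complex of the two partners, with C9-C5 at 2.26 Å (bond order 0.34), N6-C3 at 2.26 Å (0.28).

How high is that as a barrier? The optimised structures yield a barrier in electronic energy above the complex of the two partners at B3LYP-D3(BJ)/def2-SVP in the gas phase that comes to 9.9 kcal/mol. A single-point energy on the same geometries yields a barrier in electronic energy above the complex of the two partners at ωB97M-V/def2-TZVP//B3LYP-D3(BJ)/def2-SVP in the gas phase that comes to 13.5 kcal/mol.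

How far along is each forming bond when it reaches the midpoint of its own change? For the carbon-carbon bond, C9-C5 reaches half of its change at 55% of the stretch of the path in which the bonds change. For the nitrogen-carbon bond, N6-C3 reaches half of its change at 62% of that stretch.

What remains is the product end. There the ring is the thing to look at: the lengths of its two ring-closing bonds, their bond orders, and where the energy stands relative to the complex. Close to the end of the route, at 99% of the stretch of the path in which the bonds change the electronic energy at B3LYP-D3(BJ)/def2-SVP in the gas phase is 29.0 kcal/mol below the complex of the two partners, with C9-C5 at 1.58 Å (bond order 0.95), N6-C3 at 1.63 Å (0.89).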